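Reading the groups off the drawing: in `O[C:1](NCC[CH3:5])=[O:7]`, C1 is a carbonyl carbon carrying a hydroxyl group, the doubly bonded O7 and a nitrogen, while C5 is the terminal methyl carbon of the propyl chain on that same nitrogen, and H5 is one of its three hydrogens. This step turns that molecule into `O[C:1]1([OH:7])NCC[CH2:5]1`. By its class are meant the steps of two public data sets, computed anew, that share its pattern of bonds formed, broken and changed in order between the same elements.

The reactant is a carbamic acid. Its nitrogen bears one hydrogen, the propyl chain and C1. All three heavy neighbours of C1 are heteroatoms: two oxygens and the nitrogen, and C1 carries no hydrogen. O7 is the terminal oxygen of the carbonyl group and carries no hydrogen either. C5 sits at the far end of the chain, bonded to one carbon and three hydrogens, with two methylene carbons between it and the nitrogen. Neither side carries a formal charge, and one molecule goes in and one comes out, with the same atoms.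

Two bonds form, C1-C5 and O7-H5. One bond breaks, C5-H5. C1-O7 drops to a single bond. H5 therefore ends on oxygen, having started on carbon. The hydroxyl group on C1 and the bond from C1 to nitrogen stay as drawn. At the saddle point the reacting atoms C1, C5, H5 and O7 form a ring of four atoms.

The product is a pyrrolidine: its new five-membered ring is closed by C1-C5 and holds the nitrogen and the two methylene carbons as well. C1 now bears two hydroxyl groups, the ring nitrogen and C5, and C5 is a ring methylene.

The geometries come from B3LYP-D3(BJ)/def2-SVP; the barriers, electronic energies in the gas phase, count from the minimum at the reactant end of the path. This step's barrier is 85.2 kcal/mol at B3LYP/def2-SVP and 83.6 kcal/mol at B3LYP-D3(BJ)/def2-SVP: it moves by -1.6 kcal/mol. Eight of ten of the 95 steps of its class computed alike show a move between -1.4 kcal/mol and 0.0 kcal/mol, with a median of -0.5 kcal/mol: this step lies under the lower end of that span. A small median move, -0.5 kcal/mol: what counts on a next step of this class computed alike is the allowance, 0.9 kcal/mol around the barrier at B3LYP/def2-SVP with the median added: it held in eight of ten or more of these steps. For this step the sum did not come within the allowance: 84.7 kcal/mol, 1.1 kcal/mol from its barrier at B3LYP-D3(BJ)/def2-SVP; without the median added the miss is 1.6 kcal/mol; this step is one of the 95 steps counted.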